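`Cl[C:7]#[N+:8][O-:1].CC(C)/[CH:6]=[CH:2]/[N+](=O)[O-]`

Two bonds have to be made here: C7-C6 forms and O1-C2 forms. No bond is broken outright. Going by the drawn structures, C7-N8 drops to a double bond and C6-C2 drops to a single bond. The partners are `Cl[C:7]#[N+:8][O-:1]`, a three-atom chain running from C7 through N8 to O1 with a chlorine on C7, and `CC(C)/[CH:6]=[CH:2]/[N+](=O)[O-]`, an alkene with an isopropyl group on C6 and a nitro group on C2. The carbon end of the chain meets C6 and the oxygen end meets C2, so the product `CC(C)[C@@H:6]1[C:7](Cl)=[N:8][O:1][C@H:2]1[N+](=O)[O-]` holds a ring of five atoms. At the transition state the reacting atoms also form a ring of five atoms.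

How high is the climb to that saddle point? And how does the answer depend on which kind of energy is quoted, and on which level does the quoting?

To fix the terms, energies are given in electronic energy at ωB97M-V/def2-TZVP//B3LYP-D3(BJ)/def2-SVP in the gas phase, unless something else is named, and a barrier is counted from the separated molecules. On that footing the saddle point shows a barrier of 8.5 kcal/mol in electronic energy above the separated molecules at ωB97M-V/def2-TZVP//B3LYP-D3(BJ)/def2-SVP in the gas phase.

That is the bare number, and the kinds of energy can now be walked through one by one. With the vibrations of the resting molecules counted in, the calculation arrives at a barrier of 9.4 kcal/mol in electronic energy with zero-point energy above the separated molecules at ωB97M-V/def2-TZVP//B3LYP-D3(BJ)/def2-SVP in the gas phase. Next comes a barrier of 8.4 kcal/mol in enthalpy above the separated molecules at ωB97M-V/def2-TZVP//B3LYP-D3(BJ)/def2-SVP in the gas phase.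

The free energy of activation is the free energy of the transition state minus that of the starting molecules, and it is the quantity that enters the rate. For this step it comes out as a barrier of 23.2 kcal/mol in free energy (harmonic, 1 atm) above the separated molecules at ωB97M-V/def2-TZVP//B3LYP-D3(BJ)/def2-SVP in the gas phase. As for the size of that move, going from electronic energy to free energy (harmonic, 1 atm) at B3LYP-D3(BJ)/def2-SVP in the gas phase raises the barrier, counted from the separated molecules, by 14.7 kcal/mol. Handling the softest vibrations another way leaves a barrier of 22.4 kcal/mol in free energy (low modes after Grimme, 1 atm) above the separated molecules at ωB97M-V/def2-TZVP//B3LYP-D3(BJ)/def2-SVP in the gas phase. Changing the standard state as well leaves a barrier of 20.5 kcal/mol in free energy (low modes after Grimme, 1 M) above the separated molecules at ωB97M-V/def2-TZVP//B3LYP-D3(BJ)/def2-SVP in the gas phase.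

What do other levels make of the very same geometries? Side by side, keeping the structures of the saddle point and of the minima on both sides as B3LYP-D3(BJ)/def2-SVP gave them, the barrier in electronic energy above the separated molecules in the gas phase is 3.1 kcal/mol at B3LYP-D3(BJ)/def2-SVP, 8.2 kcal/mol at M06-2X/6-311+G(d,p), 3.6 kcal/mol at PBE0-D3(BJ)/def2-SVP, 8.2 kcal/mol at ωB97X-D/6-311+G(d,p) and 8.5 kcal/mol at ωB97M-V/def2-TZVP. Taking them against the geometry's own level, set against B3LYP-D3(BJ)/def2-SVP, PBE0-D3(BJ)/def2-SVP//B3LYP-D3(BJ)/def2-SVP moves the barrier, counted from the separated molecules, by 0.6 kcal/mol, which counts as about the same, both in electronic energy in the gas phase. For the next one, set against B3LYP-D3(BJ)/def2-SVP, M06-2X/6-311+G(d,p)//B3LYP-D3(BJ)/def2-SVP raises the barrier, counted from the separated molecules, by 5.1 kcal/mol, both in electronic energy in the gas phase. Finally, set against B3LYP-D3(BJ)/def2-SVP, ωB97X-D/6-311+G(d,p)//B3LYP-D3(BJ)/def2-SVP raises the barrier, counted from the separated molecules, by 5.1 kcal/mol, both in electronic energy in the gas phase.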